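What barrier do two kinds of calculation give on one set of geometries for this step of a pyrrole, how does the step stand among its class, and what is to be allowed for on a next step of that class? In `N[c:4]1[nH][cH:6][c:7](O)[cH:8]1>>N[C@:4]12N[C@H:6]1[C:7](O)=[CH:8]2`, an amino group sits on C4 and a hydroxyl group sits on C7, with C8 the ring carbon between these two substituted carbons. In this step a carbon-carbon bond forms, an aromatic carbon-carbon bond becomes a double bond, two aromatic carbon-carbon bonds become single bonds and two aromatic carbon-nitrogen bonds become single bonds; the steps of its class, steps that start from one molecule, taken from two public data sets and computed anew, all share this pattern of bonds between the same elements. For the class it counts which bonds change and which of them share an atom, nothing else in the molecule; no member has more than 9 non-hydrogen atoms. The reactant is a five-membered ring of four carbons and one nitrogen, and that nitrogen carries a hydrogen. C4 and C6 are the two carbons bonded to the ring nitrogen, and C6 and C8 each carry a hydrogen. The new bond C4-C6 forms across the ring nitrogen. C7-C6 drops to a single bond, C4-C8 drops to a single bond, and C7-C8 rises to a double bond. The product `N[C@@:4]12[CH:8]=[C:7](O)[C@@H:6]1N2` holds a three-membered ring of C4, C6 and the nitrogen, fused along C4-C6 to a four-membered ring of C4, C6, C7 and C8. C4 now has four single bonds, to the amino nitrogen, the ring nitrogen, C6 and C8. C4 and C6 are both stereocentres as drawn, and the hydroxyl group stands on a carbon of the new double bond. Geometries from B3LYP-D3(BJ)/def2-SVP; on them electronic energies in the gas phase, barriers from the minimum at the reactant end of the path. This step's barrier reads 85.5 kcal/mol at B3LYP-D3(BJ)/def2-SVP and 82.1 kcal/mol at ωB97M-V/def2-TZVP, a move by -3.4 kcal/mol. In its class, 60 steps computed alike, the same change comes to -2.7 kcal/mol in the median and to between -3.5 kcal/mol and -1.8 kcal/mol in eight of ten: this step lies inside that span. With the median of the class added, the barrier at B3LYP-D3(BJ)/def2-SVP met the one at ωB97M-V/def2-TZVP within 0.9 kcal/mol in eight of ten or more of the counted steps; the same sum and allowance serve for a next step computed alike. Two distances for this step: 3.4 kcal/mol between its barriers at B3LYP-D3(BJ)/def2-SVP and at ωB97M-V/def2-TZVP as they stand, 0.7 kcal/mol once the median is added (82.8 kcal/mol): the latter is within the allowance. This step is one of the 60 steps counted.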